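`[CH2:2]=[NH+:8][CH2-:5].COC[CH:4]=[CH2:7]>>COC[C@H:4]1[CH2:5][NH:8][CH2:2][CH2:7]1`

`[CH2:2]=[NH+:8][CH2-:5].C[CH:4]=[CH2:7]>>C[C@@H:4]1[CH2:5][NH:8][CH2:2][CH2:7]1`

One class holds both reactions shown: taken from left to right as drawn, either one is a 1,3-dipolar cycloaddition of an azomethine ylide to an alkene.

Same in both members: the left-hand side has the azomethine ylide, with C2 double-bonded to N8, N8 single-bonded to C5, a formal plus on N8 and a formal minus on C5. Beside it stands an alkene, with C4 double-bonded to the end carbon C7. The right-hand side is one neutral molecule, a saturated five-membered ring of C4, C5, N8, C2 and C7, with a hydrogen on N8. New on the right: C2-C7 and C5-C4, the two bonds that form. C2-N8 drops to a single bond, C7-C4 drops to a single bond, and the formal charges are gone. The one group changed is on C4: the methoxymethyl member has a methoxymethyl group there, the methyl member a methyl group. On the left-hand side it is on an alkene carbon, on the right-hand side on a ring carbon. Either way, C4 is itself one of the atoms whose bonds change.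

Neither the kind of energy nor the medium changes: each number is an electronic reaction energy in the gas phase; at neither level is a structure relaxed again: reactants and products stand as optimised at B3LYP-D3(BJ)/def2-SVP; either member's reaction energy is a difference between the separate, relaxed molecules of the two sides: right-hand side less left-hand side; a difference of 1.0 kcal/mol or less is too close to call; above that, the lower reaction energy is the more negative or less positive one.

At B3LYP-D3(BJ)/def2-SVP the methoxymethyl member shows a reaction energy of -67.2 kcal/mol, the methyl member one of -65.7 kcal/mol: the methoxymethyl member is lower in reaction energy by 1.5 kcal/mol.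

The reaction energies at ωB97M-V/def2-TZVP are -73.9 kcal/mol (the methoxymethyl member) and -72.0 kcal/mol (the methyl member); the methoxymethyl member's reaction energy is the lower of the two, by 1.9 kcal/mol.

The methyl member's reaction energy less the methoxymethyl member's equals the energy of an exchange on paper, in which the methyl member's reaction runs forwards and the methoxymethyl member's backwards.

From B3LYP-D3(BJ)/def2-SVP to ωB97M-V/def2-TZVP, -6.7 kcal/mol is the shift of the methoxymethyl member's reaction energy and -6.3 kcal/mol that of the methyl member's; that takes the difference from +1.5 kcal/mol to +1.9 kcal/mol: a change of 0.4 kcal/mol.

From 487 reactions of this class 603 pairs were formed and counted: the median shift of a reaction energy is 6.5 kcal/mol in size, the median change of a difference 0.8 kcal/mol; eight in ten differences change by 1.4 kcal/mol or less; a lower member can be named at B3LYP-D3(BJ)/def2-SVP in 488 pairs: at ωB97M-V/def2-TZVP the same member is lower in 442, the other in 2, and the call is too close in 44; the pairs counted for the class include this pair.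

If a pair is a new one of this class, take the difference as it stands at B3LYP-D3(BJ)/def2-SVP and use that value at ωB97M-V/def2-TZVP: eight pairs out of ten stay within 1.4 kcal/mol; in 442 of the 488 ranked pairs the lower member stays the same; a difference changes by 0.8 kcal/mol in the median, a reaction energy on its own shifts by 6.5 kcal/mol: at least twice as much; whether either level is right in itself, these counts do not say.

The rule, applied to this pair, misses by 0.4 kcal/mol, within the 1.4 kcal/mol allowed; the ranking is the same both times: the methoxymethyl member lies lower at B3LYP-D3(BJ)/def2-SVP and at ωB97M-V/def2-TZVP.

How often such an estimate holds was counted on some computed cases of the class; for further cases it may hold less often.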